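Take the step on the board today: `O=[S@:9]1[O:8][CH2:1][CH:3]=[CH:2][C@@H:7]1c1cccc(Cl)c1>>O=[S:9]=[O:8].Clc1cccc(/[CH:7]=[CH:2]\[CH:3]=[CH2:1])c1`. The forecaster reasoned that the long, weak carbon-sulfur bond would be the soft spot of this ring.

Now look at the drawing with me. Count the ring atoms on the left: S9, O8, C1, C3, C2 and C7, six in all. S9 carries a second oxygen outside the ring, C2 and C3 share the ring's double bond, and the chloroaryl group stands on C7. Which bonds must change? C7-S9 and C1-O8 break, C2-C3 drops to a single bond, C7-C2 and C3-C1 each rise to a double bond, and O8-S9 rises to a double bond. On the right you then have two molecules: sulfur dioxide, made of S9, O8 and the second oxygen, and a diene running C7, C2, C3, C1 with the chloroaryl group still on C7. As drawn, from left to right, this step is a retro-hetero-Diels-Alder loss of sulfur dioxide from a sultine to a diene.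

What would the aryl group do? The forecaster reasoned that breaking C7-S9 would leave a benzylic centre stabilised by the aryl ring. Would the two bonds stretch alike? The forecaster expected C7-S9 to stretch considerably further than C1-O8 at the transition state. Where would the saddle point sit on the path? The forecaster judged the two sides to lie close in energy, and it expected a central transition state. How high would the climb be? The forecaster argued that the strong sulfur-oxygen double bond would help the loss, and it reasoned from the weak carbon-sulfur bond and the stabilised centre toward its figure for the barrier.

Now turn to the calculation and begin with the carbon-sulfur bond. The optimised structures have C7-S9 at 1.89 Å at the reactant end of the path and C7-S9 at 2.39 Å at the transition state. The forecast of 2.55 Å for C7-S9 was 0.16 Å too long. And the carbon-oxygen bond? Here you find C1-O8 at 1.43 Å at the reactant end of the path, then C1-O8 at 1.91 Å at the transition state. The forecast of 2.05 Å for C1-O8 was 0.14 Å too long, which counts as a hit. Counted from their starting lengths, though, the two bonds stretch more nearly alike than the forecaster expected.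

How is the motion over the barrier shared out? The saddle point carries a single imaginary frequency of 404i cm-1. Along that motion, C7-S9 makes up 18% of the stretching of the two breaking bonds in the imaginary mode, and C1-O8 makes up 82% of the stretching of the two breaking bonds in the imaginary mode.

Next come bond orders and charges: the bond orders are of Wiberg's kind, in the IAO basis and the charges are IAO charges, at B3LYP-D3(BJ)/def2-SVP. The ring oxygen has O8 with a charge of -0.56 e at the reactant end of the path and O8 with a charge of -0.66 e at the transition state. The sulfur has S9 with a charge of 1.23 e at the reactant end of the path and S9 with a charge of 1.24 e at the transition state. What of the bonds themselves? The two breaking bonds show a bond order of 0.34 for C7-S9 and a bond order of 0.45 for C1-O8. Along the chain you see a bond order of 1.34 for C7-C2 and a bond order of 1.37 for C3-C1. Beside them stand a bond order of 1.10 for O8-S9 and a bond order of 1.49 for C2-C3. How far has each breaking bond come? C7-S9 has made 60% of its change in bond order, and C1-O8 has made 53% of its change in bond order. The two breaking bonds have made 57% of their change in bond order on average. As to the look of the saddle point, the blind forecast that the transition state would be central holds: this is a central transition state.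

How high is the climb? The level is ωB97M-V/def2-TZVP//B3LYP-D3(BJ)/def2-SVP in the gas phase and the energies are given in free energy (low modes after Grimme, 1 M), unless something else is named; a barrier is counted from the reactant at its lowest located minimum. This step's numbers are for its endo transition state, which lies above the exo one. Between the two ends of the step the calculation has a reaction energy in free energy (low modes after Grimme, 1 M) between the separate, relaxed molecules of the two sides at ωB97M-V/def2-TZVP//B3LYP-D3(BJ)/def2-SVP in the gas phase that comes to -6.2 kcal/mol. What about a continuum medium? Going from the gas phase to the SMD (solvation model based on density) continuum model of acetonitrile at B3LYP-D3(BJ)/def2-SVP, in electronic energy, moves the barrier, counted from the reactant at its lowest located minimum, by 0.3 kcal/mol, which counts as about the same. Going from the gas phase to the SMD (solvation model based on density) continuum model of toluene at B3LYP-D3(BJ)/def2-SVP, in electronic energy, moves the barrier, counted from the reactant at its lowest located minimum, by 0.2 kcal/mol, which counts as about the same. Now the barrier across the functionals: on the geometries optimised at B3LYP-D3(BJ)/def2-SVP, the saddle point's and those of the minima on both sides, the barrier in free energy (low modes after Grimme, 1 M) above the reactant at its lowest located minimum in the gas phase comes to 21.1 kcal/mol at B3LYP-D3(BJ)/def2-SVP, 26.9 kcal/mol at M06-2X/def2-TZVP, 26.7 kcal/mol at PBE0-D3(BJ)/def2-SVP, 25.9 kcal/mol at ωB97X-D/def2-TZVP and 27.1 kcal/mol at ωB97M-V/def2-TZVP. The blind forecast of 23.0 kcal/mol for the barrier in free energy (low modes after Grimme, 1 M) above the reactant at its lowest located minimum at ωB97M-V/def2-TZVP//B3LYP-D3(BJ)/def2-SVP in the gas phase was 4.1 kcal/mol too low.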